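Start with what sits around the reacting atoms in `N#Cc1cccc([C@H]2C[C@H:4]3[CH:8]=[CH:3][C@@H:7]2[C:5](=O)[O:2]3)c1>>O=[C:5]=[O:2].N#Cc1cccc([C@H]2C[CH:4]=[CH:8][CH:3]=[CH:7]2)c1`. C7 carries one hydrogen and the carbonyl carbon C5, and next door stands a saturated ring carbon with one hydrogen and a phenyl ring whose cyano group is meta to the point of attachment. C4 carries one hydrogen and the ester oxygen O2, and next door stands a plain methylene. C5 also holds its carbonyl oxygen, and O2 links it to C4. Between C7 and C4 run the two alkene carbons, C3 on the C7 side and C8 on the C4 side, each with one hydrogen and no other group. The starting material is a lactone: a ring of six carbons with the ester group strung across it. What happens is loss of the ester group as carbon dioxide. C7-C5 and C4-O2 break in this step, O2-C5 rises to a double bond, and C5 leaves with its two oxygens. In the carbon ring C3-C8 drops to a single bond, while C7-C3 and C8-C4 each rise to a double bond. The other product that comes out is a cyclohexadiene, with C7 and C4 as new alkene carbons bearing one hydrogen each.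

As drawn, this reaction is a retro-Diels-Alder loss of carbon dioxide from the bicyclic adduct of a 2-pyrone and an alkene; a card (the numbers of one class's reactions, counted together) of that class is counted over 57 such reactions that we have computed ourselves; these reactions all start from the adduct of 2-pyrone, methyl 2-pyrone-3-carboxylate or methyl 2-pyrone-5-carboxylate, and a monosubstituted alkene. At ωB97M-V/def2-TZVP//B3LYP-D3(BJ)/def2-SVP in the gas phase, all energies are electronic; a barrier counts from the minimum at the reactant end of the path. Half of the card's barriers lie under 38.5 kcal/mol, half over it; the middle eight tenths reach from 35.9 kcal/mol to 39.8 kcal/mol. On its own members, one left out at a time, the card's estimate errs by 1.1 kcal/mol on the mean and stays within two kcal/mol for 81% of them. For this reaction, left out of the count, the card says 38.5 kcal/mol. The barrier that the calculation finds for this reaction is 38.4 kcal/mol. Against the card's middle eight tenths this barrier lies inside the span. 0.1 kcal/mol too high: so the estimate came out, a miss smaller than the card's mean error of 1.1 kcal/mol. At the saddle point, for C7-C5 the card's middle eight tenths run from 1.79 Å to 1.84 Å, the card's estimate is 1.83 Å, the calculated length 1.78 Å; for C4-O2 the card's middle eight tenths run from 2.12 Å to 2.19 Å, the card's estimate is 2.14 Å, the calculated length 2.20 Å.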